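The bonds to be made and broken in `CC(=O)O[C:4]1=[CH:5][CH:6]=[CH:2][C@@:9]1(C)[CH:3]=O>>CC(=O)O[C@:4]1([CH:3]=O)[CH:5]=[CH:6][CH:2]=[C:9]1C` are two: C3-C4 forms and C3-C9 breaks. As drawn, from left to right, this step is a [1,5]-sigmatropic shift of an acyl group around a cyclopentadiene ring. The reactant has a ring of five carbons, C4, C5, C6, C2 and C9, with its two ring double bonds drawn at C4-C5 and C6-C2. C9 is the one saturated ring carbon, and all four of its bonds go to carbon: to its ring neighbours C2 and C4, to a methyl group and to C3. C3 is the carbon of a formyl group, the acyl group that shifts; it bears a hydrogen and a doubly bonded oxygen, and it keeps both throughout the step. C4 bears an acetoxy group, attached through its ester oxygen, while C5, C6 and C2 bear one hydrogen each. C4 and C9 are neighbours in the ring, so the formyl group passes from one ring carbon to the adjacent one. The double bonds of the ring shift with it: C9-C2 rises to a double bond, C5-C6 rises to a double bond, C4-C5 drops to a single bond and C6-C2 drops to a single bond. The product is again a cyclopentadiene, whose saturated ring carbon is now C4, bearing the acetoxy and formyl groups, while C9 is a doubly bonded ring carbon that bears the methyl group. C9 in the reactant and C4 in the product each carry four different substituents, and each is drawn with a defined configuration. On geometries from B3LYP-D3(BJ)/def2-SVP throughout: electronic energies in the gas phase, with barriers from the reactant at its lowest located minimum. 14.3 kcal/mol at M06-2X/def2-TZVP, 15.6 kcal/mol at ωB97M-V/def2-TZVP: this step's barrier moves by +1.3 kcal/mol between the two. In its class, 136 steps computed alike, the same change comes to +1.6 kcal/mol in the median and to between +1.2 kcal/mol and +1.9 kcal/mol in eight of ten: this step lies inside that span. For a next step of this class computed alike: add the class's median to the barrier at M06-2X/def2-TZVP and allow for 0.4 kcal/mol: in eight of ten or more of these steps the sum lay that near the barrier at ωB97M-V/def2-TZVP. This step's own sum, 15.9 kcal/mol, misses its barrier at ωB97M-V/def2-TZVP by 0.3 kcal/mol: within the allowance; without the median added the miss is 1.3 kcal/mol; this step is one of the 136 steps counted.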